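In `CC[C:3](=[CH2:8])[N-:1][N+:6]#[C:9]C>>CC[C:3]1=[N:1][N:6]=[C:9](C)[CH2:8]1` an ethyl group sits on C3 and a methyl group on C9, while C8 is a terminal methylene with two hydrogens. The reactant is an open chain running from C8 through C3, N1 and N6 to C9: C8 is double-bonded to C3, C3 is singly bonded to N1, N1 carries a formal negative charge, N6 carries a formal positive charge, and N6 is triple-bonded to C9. The two ends of this chain are joined as the new C9-C8 bond forms. In the same step C3-C8 drops to a single bond, N1-C3 rises to a double bond, and C9-N6 drops to a double bond. The product is a neutral five-membered ring. In it C8 is a methylene between C3 and C9.

We have computed 36 reactions of this reaction's class ourselves and counted them into a card (the numbers of one class's reactions, counted together); as drawn, each of them is a 1,5-electrocyclisation of an N-vinyl nitrile imine; these reactions all start from an N-vinyl nitrile imine with methyl on the nitrile carbon and a group on the vinyl carbon that bears nitrogen. The setting: electronic energy, ωB97M-V/def2-TZVP//B3LYP-D3(BJ)/def2-SVP, the gas phase; a barrier is measured from the minimum at the reactant end of the path. From 12.4 kcal/mol to 15.4 kcal/mol run the middle eight tenths of the card's barriers; the median of all is 14.4 kcal/mol. The card checks itself: one member is left out and estimated by the median of the rest, and so each in turn; the mean miss is 0.9 kcal/mol, and 86% of the members are met within two kcal/mol. The card's estimate for this reaction, made without it, comes to 14.3 kcal/mol. The barrier that the calculation finds for this reaction is 14.5 kcal/mol. That lies inside the span of the card's middle eight tenths. The estimate missed by 0.2 kcal/mol, too low; that is smaller than the card's mean error of 0.9 kcal/mol. At the saddle point, C9-C8 spans 2.40 Å to 2.48 Å over the card's middle eight tenths, is estimated at 2.42 Å and calculated at 2.41 Å.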